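I begin with the drawing the forecaster saw. Here it is: `CO[C:2]1=[CH:4][C@H:7]2[C:10](=O)[O:6][C@@H:1]1[C:5](Br)=[C:11]2C>>CO[c:2]1[cH:4][cH:7][c:11](C)[c:5](Br)[cH:1]1.O=[C:10]=[O:6]`. As drawn, from left to right, this step is a retro-Diels-Alder loss of carbon dioxide from the bicyclic adduct of a 2-pyrone and an alkyne. The forecaster thought of the ring before anything else. It reasoned that losing the bridge should leave a benzene ring.

I read the labels now. The six-membered carbocycle runs C1, C2, C4, C7, C11, C5 and back to C1. C2 carries the methoxy group. C5 carries the bromine. C11 carries the methyl group. C4-C2 and C11-C5 are drawn double. C1 and C7 are the two bridgeheads, and each carries one hydrogen. C1 has the neighbours C2, C5 and O6. C7 has the neighbours C4, C11 and C10. The bridge between them is O6 and C10, with a carbonyl oxygen on C10. Two bonds must break: C7-C10 and C1-O6. C10 and O6 then leave with that carbonyl oxygen as carbon dioxide. The six ring carbons stay behind with their groups. That is my reading, and I move on.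

The forecaster reasoned that gaining the benzene ring should make the step strongly downhill. It reasoned that one molecule splitting into two should push the same way. The forecaster concluded that a step with such a driving force should have an early transition state. The forecaster reasoned that a bridge of this kind should leave on mild heating. From that it guessed a figure for the barrier. The forecaster guessed a length for each breaking bond at the transition state. It expected C7-C10 to be the longer one. I keep those guesses in front of me.

Now I open the calculation. I want the saddle point. The optimised structure there has a single imaginary frequency of 575i cm-1. Which bonds share that motion? C7-C10 makes up 44% of the stretching of the two breaking bonds in the imaginary mode, and C1-O6 makes up 56% of the stretching of the two breaking bonds in the imaginary mode.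

Now the two bonds, one at a time. I start with the carbon-carbon bond: C7-C10 measuring 1.54 Å at the reactant end of the path. In the same bond I then find C7-C10 measuring 1.73 Å at the transition state. The forecast of 2.25 Å for C7-C10 is 0.52 Å longer than the calculated value.

I turn to the carbon-oxygen bond: C1-O6 measuring 1.45 Å at the reactant end of the path. The optimised structure then has C1-O6 measuring 1.95 Å at the transition state. The forecast of 2.05 Å for C1-O6 is 0.10 Å longer than the calculated value and counts as a hit. The guess that C7-C10 would be the longer of the two at the transition state does not hold.

Lengths are one measure. I want a second one. The bond orders are of Wiberg's kind, in the IAO basis and the charges are IAO charges, at B3LYP-D3(BJ)/def2-SVP. I ask how far each bond has come. The bond order of C1-O6 at the transition state, 0.44, is smaller than that of C7-C10, 0.67. C7-C10 stands at 27% of its change in bond order at the transition state. C1-O6 stands at 52% of its change in bond order. For the pair, the two breaking bonds have made 40% of their change in bond order on average. As for the place on the path, the blind forecast that the transition state would be early holds: the transition state is early.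

I check the sequence next. Along the path C1-O6 changes before C7-C10. Along the path the bonds change in one stage.

The rest of the molecule is in motion too. In the bridge I read O6-C10 with a bond order of 1.40 at the transition state. Around the ring I read C4-C2 with a bond order of 1.61 and C11-C5 with a bond order of 1.60. I write down the other ring bonds as well: C7-C4 with a bond order of 1.09, C7-C11 with a bond order of 1.08 and C1-C5 with a bond order of 1.20.

One question remains: how high? Unless something else is named, an energy here is a free energy (harmonic, 1 atm) at ωB97M-V/def2-TZVP on geometries from B3LYP-D3(BJ)/def2-SVP in the gas phase, and a barrier is counted from the reactant at its lowest located minimum. For the whole step I get a reaction energy of -54.5 kcal/mol in free energy (harmonic, 1 atm) between the separate, relaxed molecules of the two sides at ωB97M-V/def2-TZVP//B3LYP-D3(BJ)/def2-SVP in the gas phase. Then comes the number I have been walking toward: a barrier in free energy (harmonic, 1 atm) above the reactant at its lowest located minimum at ωB97M-V/def2-TZVP//B3LYP-D3(BJ)/def2-SVP in the gas phase that comes to 20.3 kcal/mol. The blind forecast of 22.0 kcal/mol for the barrier in free energy (harmonic, 1 atm) above the reactant at its lowest located minimum at ωB97M-V/def2-TZVP//B3LYP-D3(BJ)/def2-SVP in the gas phase lies 1.7 kcal/mol over the calculated value and counts as a hit.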